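`N[c:1]1[n:6]o[c:5](N)[cH:9]1`

The single change is the group on C9: in `N[c:1]1[n:6]o[c:5](N)[cH:9]1` this ring carbon carries hydrogen, in `C[c:9]1[c:1](N)[n:6]o[c:5]1N` it carries a methyl group. Everything else, the two amino groups and the ring oxygen included, stays as it was.

Where does C9 sit relative to the reacting atoms? In both members the new bond C5-N6 forms across the ring, as the reaction of the hydrogen member, `N[c:1]1[n:6]o[c:5](N)[cH:9]1>>N[C:1]1=[CH:9][C:5]2(N)O[N:6]12`, lays out. C9 itself takes no part in that new bond. It is joined directly to C5, one end of it, and to C1, the carbon that holds N6. The varied group therefore stands next to an atom that gains a bond.

Two things are open. What does the methyl group do to the height of the barrier? And how far has C5-N6 come at each saddle point?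

The barrier comes up as the opening question, and here energies are given in electronic energy at ωB97M-V/def2-TZVP//B3LYP-D3(BJ)/def2-SVP in the gas phase, unless something else is named, and a barrier is counted from the minimum at the reactant end of the path. The calculation finds that from the hydrogen member to the methyl member the barrier in electronic energy above the minimum at the reactant end of the path at ωB97M-V/def2-TZVP//B3LYP-D3(BJ)/def2-SVP in the gas phase goes up by 1.2 kcal/mol, from 71.0 kcal/mol to 72.2 kcal/mol.

Now the bond that closes. For what follows, bond orders are Wiberg bond orders in the IAO basis, at B3LYP-D3(BJ)/def2-SVP. Set side by side, the share of its change in bond order that C5-N6 has made at the transition state of the hydrogen member, 49%, and that at the transition state of the methyl member, 45%, are about the same.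

Where along the path does each saddle point lie? By the computed bond orders, the transition state is central in both members.

Where does the step end? The products are `N[C:1]1=[CH:9][C:5]2(N)O[N:6]12` and `C[C:9]1=[C:1](N)[N:6]2O[C:5]12N`, each with the ring oxygen, C5 and N6 now joined in a three-membered ring. For these end points, the reaction energy in electronic energy between the minima at the two ends of the path at ωB97M-V/def2-TZVP//B3LYP-D3(BJ)/def2-SVP in the gas phase for the methyl member, 63.2 kcal/mol, is lower than that for the hydrogen member, 64.3 kcal/mol.

What do the barriers look like at the level of the geometries themselves? The optimised path of the hydrogen compound shows a barrier of 73.9 kcal/mol in electronic energy above the minimum at the reactant end of the path at B3LYP-D3(BJ)/def2-SVP in the gas phase for the hydrogen member. Its methyl counterpart has a barrier of 74.7 kcal/mol in electronic energy above the minimum at the reactant end of the path at B3LYP-D3(BJ)/def2-SVP in the gas phase for the methyl member.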